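The forecaster reasoned on seeing `c1(F)cccc([C@@H]([C@](CCN(C)C)(c2cc(c[n:8]c2)C)O)c2c(nc3ccc(Br)cc3c2)OC)c1.C=C[CH2:7][Br:5]>>C(C[C@@](c1c[n+:8](cc(c1)C)[CH2:7]C=C)(O)[C@@H](c1c(OC)nc2c(c1)cc(cc2)Br)c1cc(ccc1)F)N(C)C.[Br-:5]` that two neutral partners would become a separated pair of ions. The drawing shows an SN2 attack on an alkyl halide by the ring nitrogen of a pyridine-type heteroarene. The drawing names the atoms to watch. The substrate carries a six-membered ring with the nitrogen N8 and a methyl group, and the same ring holds a tertiary alcohol carbon with a dimethylamino chain. The carbon next to that alcohol carbon bears a fluorophenyl ring and a quinoline ring with bromine and methoxy groups. In the allyl bromide, C7 carries Br5 and stands next to the vinyl group. Two bonds change: N8-C7 forms and C7-Br5 breaks. In the product N8 bears a positive charge, and Br5 appears as bromide.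

The forecaster reasoned that the growing charges would find help only in the attraction within the ion pair and in polarisable groups nearby. That should push the saddle point toward the product side, with considerable charge separation. The forecaster expected several features to lower the barrier. Bromide should leave easily. The vinyl group should help at the carbon under attack. The forecaster judged that C7 would be open to attack. The forecaster thought that neither the ring methyl nor the alcohol side chain would get in the way of N8. The forecaster mistakenly thought that the large substrate should also spread the positive charge over its quinoline and fluorophenyl rings, but saturated carbons cut these off from conjugation with the pyridinium ring. The forecaster concluded that these features would bring the barrier down, and that the saddle point would show a stretched C7-Br5 bond and a fairly short N8-C7 bond.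

How high is the climb? The zero is the complex of the two partners, with gas-phase electronic energy, unless said otherwise. Geometries and energies come from a neural network potential named OrbMol v2. The step comes out with a 29.2 kcal/mol barrier. The blind guess of 20.0 kcal/mol for the barrier came out 9.2 kcal/mol too low. The path was followed from one initial conformer.

Now the two changing bonds. Bond orders (Wiberg) and charges were computed with GFN2-xTB. The calculation sets an N8-C7 bond order of 0.37 in the transition state beside a C7-Br5 bond order of 0.42. The allyl bromide shows C7-Br5 at 1.96 Å at the path's start, against a C7-Br5 distance of 2.59 Å at the saddle point. The guess of 2.48 Å for C7-Br5 was 0.11 Å too short. The nitrogen side of the step has an N8-C7 length of 1.49 Å at the product end and an N8-C7 distance of 1.93 Å at the saddle point. The guess of 2.04 Å for N8-C7 lay 0.11 Å too long. The potential aims to copy ωB97M-V with def2-TZVPD.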